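In `C[N:8]([CH2:7][CH:1]=[CH2:4])[C:3](c1cccc(Cl)c1)=[CH2:6]` the nitrogen N8 bears a methyl group, an allyl group attached through C7, and the vinylic carbon C3, which also bears the chlorophenyl ring and is doubly bonded to the methylene C6. The allyl chain runs from C7 over C1 to the terminal methylene C4. On the way to `C/[N:8]=[C:3](/c1cccc(Cl)c1)[CH2:6][CH2:4][CH:1]=[CH2:7]` the bond C6-C4 forms and N8-C7 breaks. C3-N8 rises to a double bond, and so does C7-C1. C6-C3 drops to a single bond, and C1-C4 does likewise. The reacting atoms form a ring of six atoms at the transition state, in the boat shape.

From the structures one would expect a release of energy. The forecaster reasoned that an enamine is traded for an imine conjugated with the aryl ring, and that a carbon-carbon single bond replaces a weaker carbon-nitrogen one. The aryl group was thought to stay conjugated on both sides, so it should change the balance hardly at all. For the barrier, the forecaster argued that the nitrogen lone pair and the aryl group on C3 would ease the shift relative to an all-carbon system. It reasoned that the boat would cost an eclipsing and transannular penalty over a chair.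

For the energies, what follows is electronic energy at ωB97M-V/def2-TZVP on geometries from B3LYP-D3(BJ)/def2-SVP in the gas phase wherever nothing else is named, with each barrier counted from the reactant at its lowest located minimum. The climb to the saddle point comes out as a barrier in electronic energy above the reactant at its lowest located minimum at ωB97M-V/def2-TZVP//B3LYP-D3(BJ)/def2-SVP in the gas phase that comes to 45.7 kcal/mol. The blind forecast of 30.0 kcal/mol for the barrier in electronic energy above the reactant at its lowest located minimum at ωB97M-V/def2-TZVP//B3LYP-D3(BJ)/def2-SVP in the gas phase lies 15.7 kcal/mol under the calculated value. Across the step the calculation finds a -6.5 kcal/mol reaction energy in electronic energy between the separate, relaxed molecules of the two sides at ωB97M-V/def2-TZVP//B3LYP-D3(BJ)/def2-SVP in the gas phase. On this energy balance, the blind forecast of -16.0 kcal/mol for the reaction energy in electronic energy between the separate, relaxed molecules of the two sides at ωB97M-V/def2-TZVP//B3LYP-D3(BJ)/def2-SVP in the gas phase lies 9.5 kcal/mol under the calculated value.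

The same saddle point can be quoted in other kinds of energy. As a start, going from electronic energy to electronic energy with zero-point energy at B3LYP-D3(BJ)/def2-SVP in the gas phase lowers the barrier, counted from the reactant at its lowest located minimum, by 1.5 kcal/mol. Next, going from electronic energy to enthalpy at B3LYP-D3(BJ)/def2-SVP in the gas phase lowers the barrier, counted from the reactant at its lowest located minimum, by 1.9 kcal/mol. With the entropy included, the saddle point has a barrier in free energy (harmonic, 1 atm) above the reactant at its lowest located minimum at ωB97M-V/def2-TZVP//B3LYP-D3(BJ)/def2-SVP in the gas phase that comes to 45.4 kcal/mol. The treatment of low modes after Grimme places the entropy of each vibration between that of a harmonic oscillator and that of a free rotor, closer to the rotor the softer the vibration, while zero-point energy and enthalpy stay harmonic. This treatment yields a barrier in free energy (low modes after Grimme, 1 atm) above the reactant at its lowest located minimum at ωB97M-V/def2-TZVP//B3LYP-D3(BJ)/def2-SVP in the gas phase that comes to 44.9 kcal/mol. At the other standard state stands a barrier in free energy (low modes after Grimme, 1 M) above the reactant at its lowest located minimum at ωB97M-V/def2-TZVP//B3LYP-D3(BJ)/def2-SVP in the gas phase that comes to 44.9 kcal/mol.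

Turning to the level of theory, keeping the structures of the saddle point and of the minima on both sides as B3LYP-D3(BJ)/def2-SVP gave them, the barrier in electronic energy above the reactant at its lowest located minimum in the gas phase is 39.8 kcal/mol at B3LYP-D3(BJ)/def2-SVP, 45.0 kcal/mol at M06-2X/def2-TZVP, 46.3 kcal/mol at ωB97X-D/6-311+G(d,p) and 45.7 kcal/mol at ωB97M-V/def2-TZVP. Against the level of the geometry, in electronic energy in the gas phase, the change from B3LYP-D3(BJ)/def2-SVP to M06-2X/def2-TZVP//B3LYP-D3(BJ)/def2-SVP raises the barrier, counted from the reactant at its lowest located minimum, by 5.2 kcal/mol. Likewise, in electronic energy in the gas phase, the change from B3LYP-D3(BJ)/def2-SVP to ωB97X-D/6-311+G(d,p)//B3LYP-D3(BJ)/def2-SVP raises the barrier, counted from the reactant at its lowest located minimum, by 6.5 kcal/mol. The media come at the end: going from the gas phase to the SMD (solvation model based on density) continuum model of toluene at B3LYP-D3(BJ)/def2-SVP, in electronic energy, moves the barrier, counted from the reactant at its lowest located minimum, by 0.3 kcal/mol, which counts as about the same. For the second solvent, going from the gas phase to the SMD (solvation model based on density) continuum model of acetonitrile at B3LYP-D3(BJ)/def2-SVP, in electronic energy, lowers the barrier, counted from the reactant at its lowest located minimum, by 1.2 kcal/mol.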